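You have one step on the board today: `[CH:8]#[N+:7][S-:1].CCC[C:5]1=[CH:9]CCC1>>CCC[C@:5]12CCC[C@H:9]1[CH:8]=[N:7][S:1]2`. The forecaster thought at once of sulfur, and it reasoned that so large an atom should reach its carbon at a long distance.

The step drawn here, read from left to right, is a 1,3-dipolar cycloaddition of a nitrile sulfide to an alkene. Partner A is `[CH:8]#[N+:7][S-:1]`, which bears S1, N7 and C8, and partner B is `CCC[C:5]1=[CH:9]CCC1`, which bears C5 and C9. Read the drawings with me. C5 carries the propyl group, C9 bears one hydrogen, and the double bond joins these two ring atoms. In partner A, N7 stands between C8 and S1. Two bonds form, C8-C9 and S1-C5. A new ring then runs through S1, N7, C8, C9 and C5.

What else would somebody with only these drawings say? The forecaster reasoned that C8-C9 should be a compact bond at the transition state. It argued that S1-C5 should stay the longer of the two, because a sulfur-carbon bond should be long by nature and C5 would become a quaternary centre.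

How high would the climb be? The forecaster assumed that nitrile sulfides should be reactive dipoles and that this alkene should be a decent partner. It inferred a figure for the barrier from that, counted from the complex of the two partners.

And the look of the transition state? The forecaster argued that a strongly exothermic step should resemble its reactants at the saddle point, because two new sigma bonds would be bought with one pi bond and a weak dipole. It concluded that both forming bonds should still be long and that the transition state should be early.

Now you can open the calculation, and you start with the geometry. How long is C8-C9 at the saddle point? The optimised structure has a C8-C9 distance of 2.20 Å at the transition state. The forecast of 2.20 Å for C8-C9 is exactly the calculated value and counts as a hit. Now turn to the sulfur end. The same structure shows an S1-C5 distance of 2.99 Å. The forecast of 2.60 Å for S1-C5 is 0.39 Å shorter than the calculated value. Where are these two distances headed? The path ends with a C8-C9 distance of 1.51 Å at the product end of the path and an S1-C5 distance of 1.88 Å.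

How far have the bonds come at the saddle point? You need one convention for that question: the charges are IAO charges and the bond orders are of Wiberg's kind, in the IAO basis, at B3LYP-D3(BJ)/def2-SVP. The transition state carries a C8-C9 bond order of 0.29 at the transition state and an S1-C5 bond order of 0.19. Inside the two partners you find a C8-N7 bond order of 2.24 and a C9-C5 bond order of 1.59. C8-C9 has covered 29% of the way to its product bond order, and S1-C5 has covered 20% of the way to its product bond order. The two forming bonds have made 24% of their change in bond order on average, with a synchronicity of 0.83 at the transition state. The blind forecast that the transition state would be early holds: this is an early transition state. The path has a single stage.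

Now to the energy, and here is the second convention you need: energies are given in electronic energy at M06-2X/def2-TZVP//B3LYP-D3(BJ)/def2-SVP in the gas phase, unless something else is named, and a barrier is counted from the complex of the two partners. What does it cost to bend the partners into their saddle-point shapes? The electronic distortion energy of partner A at B3LYP-D3(BJ)/def2-SVP in the gas phase, 12.7 kcal/mol, is larger than that of partner B, 6.0 kcal/mol. What comes back once they touch? The distorted pair meets with an electronic interaction energy of -14.4 kcal/mol between the two distorted partners at the transition state at B3LYP-D3(BJ)/def2-SVP in the gas phase. The 12.7 kcal/mol of electronic energy to distort partner A, the 6.0 kcal/mol of electronic energy to distort partner B and the electronic interaction energy of -14.4 kcal/mol between them add up to the barrier of 4.3 kcal/mol in electronic energy above the separated molecules at B3LYP-D3(BJ)/def2-SVP in the gas phase.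

Which pair of frontier orbitals stands closest? The gap from the HOMO of partner B to the LUMO of partner A at B3LYP-D3(BJ)/def2-SVP, 5.6 eV, is smaller than the gap from the HOMO of partner A to the LUMO of partner B at B3LYP-D3(BJ)/def2-SVP, 6.9 eV. Does charge pass between the partners? Partner A has taken up 0.07 e of charge at the transition state, and partner B has given up 0.07 e of charge at the transition state.

What does the whole step release or cost? Between its two ends you have a reaction energy in electronic energy between the minima at the two ends of the path at M06-2X/def2-TZVP//B3LYP-D3(BJ)/def2-SVP in the gas phase that comes to -42.9 kcal/mol.

One question remains: how high is the climb from the complex? The calculation gives a barrier in electronic energy above the complex of the two partners at M06-2X/def2-TZVP//B3LYP-D3(BJ)/def2-SVP in the gas phase that comes to 15.1 kcal/mol. The blind forecast of 14.0 kcal/mol for the barrier in electronic energy above the complex of the two partners at M06-2X/def2-TZVP//B3LYP-D3(BJ)/def2-SVP in the gas phase lies 1.1 kcal/mol under the calculated value and counts as a hit.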